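I start from the bonds to make and break in `C1CC1[C:4]([CH:1]=[CH2:8])=[N+:9]=[N-:2]>>C1CC1[C:4]1=[CH:1][CH2:8][N:2]=[N:9]1`. C8-N2 forms: that is the one new bond. C8 is the methylene end of the vinyl group. N2 is the terminal nitrogen of the diazo group. C1-C4 rises to a double bond. C8-C1 drops to a single bond, and so does C4-N9. No bond is drawn as broken: every pair of atoms joined on the left stays joined on the right. N9 stays bound to C4 and to N2 on both sides. No hydrogen moves either: C8 carries two on each side and C1 carries one.

I lay the atoms out as a chain: C8, C1, C4, N9, N2. Closing C8-N2 joins the two ends of that chain into a ring. So the drawn product holds a five-membered ring with both nitrogens in it. The cyclopropyl group stays on C4 on both sides. None of its bonds stands among the ones I have named. The left side carries a formal plus on N9 and a formal minus on N2. The right side carries no formal charges. I commit to that list and move on.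

As drawn, from left to right, this step is a 1,5-electrocyclisation of a vinyldiazo compound to a 3H-pyrazole.

Now I write down what I have to find. How high is the top of the path? Where along the stretch of changing bonds does that top lie? How many stages does the path have? How far has C8-N2 come at the top, and at a point past it?

Energies need a footing. What follows is electronic energy at B3LYP-D3(BJ)/def2-SVP in the gas phase wherever nothing else is named, with each barrier counted from the minimum at the reactant end of the path. Bonds need one too. Bond orders are Wiberg bond orders in the IAO basis and charges are IAO charges.

I go to the top of the path and look at the gap between C8 and N2. At 40% of the stretch of the path in which the bonds change the electronic energy at B3LYP-D3(BJ)/def2-SVP in the gas phase is 24.2 kcal/mol above the minimum at the reactant end of the path, with C8-N2 at 2.24 Å (bond order 0.44). Where does that top lie? The transition state comes at 40% of the stretch of the path in which the bonds change. I want a verdict on its position as well. Judged by how far the bond changes have come, the transition state is early.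

Now the height of the climb. The calculation gives a barrier of 24.2 kcal/mol in electronic energy above the minimum at the reactant end of the path at B3LYP-D3(BJ)/def2-SVP in the gas phase. Right beside it stands a barrier of 25.0 kcal/mol in electronic energy above the minimum at the reactant end of the path at ωB97M-V/def2-TZVP//B3LYP-D3(BJ)/def2-SVP in the gas phase.

How many stages, then? The path has a single stage. Where does the new bond reach the middle of its change? C8-N2 reaches half of its change at 48% of the stretch of the path in which the bonds change.

I pass the top and look at the same two atoms once more, C8 and N2. At 76% of the stretch of the path in which the bonds change the electronic energy at B3LYP-D3(BJ)/def2-SVP in the gas phase is 8.9 kcal/mol above the minimum at the reactant end of the path, with C8-N2 at 1.85 Å (bond order 0.82). The point at 76% of that stretch is not the path's end: its energy stands 19.6 kcal/mol above the minimum at the product end of the path. The calculation puts the whole step at a -10.7 kcal/mol reaction energy in electronic energy between the minima at the two ends of the path at B3LYP-D3(BJ)/def2-SVP in the gas phase.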